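How high is the barrier when this amide turns about its carbonyl-nitrogen bond? We begin at the drawing: `c1c(Cl)cc(Cl)c2[c:1](c(C(=O)O)[nH]c12)[N:4]([CH2:6]C(O)=O)[C:2]([c:3]1ccccc1)=[O:5]`. We see an indole with chlorines on its benzene ring and a carboxylic acid on the ring carbon beside C1. C1 holds N4, and N4 also carries a benzoyl group through C2 and an acetic acid arm through C6. The moving part is C2-N4, which joins the carbonyl carbon to the nitrogen. What happens here is a turn about the carbon-nitrogen bond of an N-aryl amide. We follow the atoms from the start to the end, and every bond stays in place along the way. Behind the energies and coordinates stands a neural network potential, OrbMol v2.

The forecaster saw the drawing, the kind of step and a note on the starting form, and no number. It took the partial double bond of C2-N4 as the source of the resistance and found several features weakening it. The nitrogen lone pair leaked somewhat into the electron-rich indole, although that ring probably sat almost perpendicular to the amide between its acid and the peri chlorine, while the phenyl donated into the carbonyl and eased its demand on nitrogen. Crowding around nitrogen also twisted the ground state and raised its energy. The forecaster judged the start the less favoured form, since the aryl rings liked to lie side by side with the small methylene beside oxygen, and this trimmed the forward barrier. A hydrogen bond from an acid group to O5 could have pushed it back up, but the gas phase offered the polar amide no outside stabilisation, which kept the estimate down. At the saddle, it reasoned, the lone pair left conjugation and the nitrogen pyramidalised, which lengthened the axis.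

The scale is gas-phase electronic energy, from the first minimum. We find a saddle point 17.6 kcal/mol above the start. The path started from a single starting conformer. On the barrier the forecaster said 13.5 kcal/mol, which is 4.1 kcal/mol too low. The end lies at -0.5 kcal/mol against the start, which counts as level. The side of O5 is held by C1 at the start and by C6 at the end.

Now the geometry, atom by atom. The dihedral angle O5-C2-N4-C6 is about 165° at the start, 61° in the transition structure and about -10° at the end. The dihedral angle O5-C2-N4-C1 passes from about -5° at the start to -73° at the saddle point and to about -160° at the end. At the saddle point C1 and C6 straddle the carbonyl plane and lean toward O5. C2-N4 moves from 1.38 Å through 1.46 Å at the transition state to 1.39 Å. The guess of 1.45 Å for the axis at the saddle point proved 0.01 Å too short. At the saddle point the total of the bond angles around N4 comes to about 340°; it is 359° at the start and 355° at the end.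

The neighbours tell the rest. C2-O5 runs from 1.21 Å through 1.20 Å at the transition state to 1.21 Å. C2-C3 is 1.50 Å at the start, 1.49 Å at the saddle and 1.50 Å at the end. A turn about C2-C3 comes with the motion. Only one of the two paths over the top was calculated. We end with what stands behind all these figures. OrbMol v2 approximates ωB97M-V in def2-TZVPD.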